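What the forecaster could see was the pair of structures, the bonds that change, the level and the medium. What it could not see was any number from the calculation: no energy, no distance, no bond order. The step as drawn is `C[C@@:6](c1ccccc1F)([CH2:1][CH:2]=[CH2:8])[CH:5]=[CH2:3]>>C/[C:6](c1ccccc1F)=[CH:5]\[CH2:3][CH2:8][CH:2]=[CH2:1]`. As drawn, from left to right, this step is a Cope rearrangement.

Reading the left side of the drawing, the centre of attention is C6, a quaternary carbon. It carries a methyl group, a phenyl ring with a fluorine beside the point of attachment, a vinyl arm made of C5 and C3, and an allyl arm that runs through C1 and C2 to C8. Of the six carbons C1, C2, C8, C3, C5 and C6, only C6 has no hydrogen. The drawing demands two changes of sigma bonding: C1-C6 breaks, and C8-C3 forms between the two methylene ends. The double bonds move with them. C2-C1 rises to a double bond, and so does C6-C5, while C8-C2 drops to a single bond, and so does C5-C3. In the product the chain therefore runs from C6 through C5, C3, C8 and C2 to C1, with a double bond at each end, and the double bond at C6 stands directly on the fluorinated ring. The fluorine itself stands on none of the six carbons.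

From these structures the forecaster reasoned that the groups on C6 would matter most. It reasoned that the aryl group would stabilise partial radical character on C6 at the transition state. It judged that a fluorine on the ring would have little effect. The forecaster concluded that the barrier would lie noticeably below the one an unsubstituted diene would need. For the geometry, the forecaster pictured a dissociative transition state in which the aryl group would stretch C1-C6 and C8-C3 alike. It expected C8-C3 to be a little longer than C1-C6. The forecaster reasoned that the bonding changes would stand about midway in both directions, and it concluded that the transition state would be central.

The calculation speaks to these points one at a time. The setting, unless another is named: electronic energy, ωB97M-V/def2-TZVP//B3LYP-D3(BJ)/def2-SVP, the gas phase, with a barrier measured from the reactant at its lowest located minimum. Between the two ends of the step the calculation places a reaction energy that comes to -3.7 kcal/mol between the reactant and the product, each at its lowest located minimum, in electronic energy at ωB97M-V/def2-TZVP//B3LYP-D3(BJ)/def2-SVP in the gas phase. The climb to the saddle point comes out as a 36.5 kcal/mol barrier above the reactant at its lowest located minimum, in electronic energy at ωB97M-V/def2-TZVP//B3LYP-D3(BJ)/def2-SVP in the gas phase. The blind forecast of 28.0 kcal/mol for the barrier in electronic energy above the reactant at its lowest located minimum at ωB97M-V/def2-TZVP//B3LYP-D3(BJ)/def2-SVP in the gas phase was 8.5 kcal/mol too low.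

The path has a single stage. At the transition state the reacting atoms form a ring of six atoms, and they lie roughly as in the chair form of cyclohexane, not as in its boat form. The bond that breaks starts from a C1-C6 distance of 1.57 Å at the reactant end of the path and stands at a C1-C6 distance of 2.16 Å at the transition state. The forecast of 2.15 Å for C1-C6 was 0.01 Å too short, which counts as a hit. The bond that forms shows a C8-C3 distance of 2.22 Å, against a C8-C3 distance of 1.55 Å at the product end of the path. The blind forecast of 2.25 Å for C8-C3 at the transition state was 0.03 Å too long, which counts as a hit. Set side by side, C8-C3 at the transition state, 2.22 Å, is longer than C1-C6, 2.16 Å.

The electronic side of the same structure comes next. The charges are IAO charges and the bond orders are of Wiberg's kind, in the IAO basis, at B3LYP-D3(BJ)/def2-SVP. For the two sigma bonds in question, the saddle point has a bond order of 0.38 for C8-C3 at the transition state and a bond order of 0.42 for C1-C6. Beside them stand a bond order of 1.43 for C2-C1 and a bond order of 1.34 for C6-C5. The same structure also has a bond order of 1.49 for C8-C2 and a bond order of 1.52 for C5-C3. Measured against the two ends of the path, C8-C3 stands at 39% of its change in bond order, and C1-C6 stands at 56% of its change in bond order. On average the two forming and breaking bonds stand at 47% of their change in bond order. The blind forecast that the transition state would be central holds: this is a central transition state.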